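Two bonds have to be made in `N#C[C:8]1=[CH:2]C[CH:3]=[CH:4]1.c1coc([CH:7]=[S:6])n1>>N#C[C:8]1=[CH:4][C@@H:3]2C[C@H:2]1[S:6][C@H:7]2c1ncco1`: C3-C7 and C2-S6. No bond breaks outright. C7-S6 drops to a single bond, C3-C4 and C8-C2 each drop to a single bond, and C4-C8 rises to a double bond. In the five-membered ring of the first partner, C2 and C3 are the ends of the diene, and the cyano group stands on C8. The thiocarbonyl carbon C7 bears a ring that holds oxygen and nitrogen. C2 is joined to S6 and C3 to C7, so a new six-membered ring closes, and the methylene carbon between C2 and C3 becomes a bridge. The step drawn here, read from left to right, is a hetero-Diels-Alder reaction of a diene with a thiocarbonyl compound.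

How high is the barrier of this step? What becomes of that number when the kind of energy changes, and when the count starts from a different point?

One convention comes before any number: unless the sentence names something else, read every energy as electronic energy at ωB97M-V/def2-TZVP on geometries from B3LYP-D3(BJ)/def2-SVP in the gas phase and every barrier as measured from the separated molecules. At the transition state the reacting atoms form a ring of six atoms, and the shape is exo. The calculation places this saddle point at a barrier that comes to 4.5 kcal/mol above the separated molecules, in electronic energy at ωB97M-V/def2-TZVP//B3LYP-D3(BJ)/def2-SVP in the gas phase.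

The bare electronic energy is only the beginning of the series. The next entry is a barrier that comes to 5.9 kcal/mol above the separated molecules, in electronic energy with zero-point energy at ωB97M-V/def2-TZVP//B3LYP-D3(BJ)/def2-SVP in the gas phase. Enthalpy comes after it, with a barrier that comes to 5.4 kcal/mol above the separated molecules, in enthalpy at ωB97M-V/def2-TZVP//B3LYP-D3(BJ)/def2-SVP in the gas phase. The move to free energy brings a barrier that comes to 19.0 kcal/mol above the separated molecules, in free energy (harmonic, 1 atm) at ωB97M-V/def2-TZVP//B3LYP-D3(BJ)/def2-SVP in the gas phase. A separate treatment of the low modes yields a barrier that comes to 19.8 kcal/mol above the separated molecules, in free energy (low modes after Grimme, 1 atm) at ωB97M-V/def2-TZVP//B3LYP-D3(BJ)/def2-SVP in the gas phase.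

The standard state fixes the reference to which a free energy belongs: a stated pressure for a gas, a stated concentration for a dissolved species. Changing that reference in the harmonic treatment brings a barrier that comes to 17.1 kcal/mol above the separated molecules, in free energy (harmonic, 1 M) at ωB97M-V/def2-TZVP//B3LYP-D3(BJ)/def2-SVP in the gas phase. The same change with the low modes after Grimme brings a barrier that comes to 17.9 kcal/mol above the separated molecules, in free energy (low modes after Grimme, 1 M) at ωB97M-V/def2-TZVP//B3LYP-D3(BJ)/def2-SVP in the gas phase.

From where is the barrier counted? The same saddle point also stands at a barrier that comes to 8.8 kcal/mol above the complex of the two partners, in electronic energy at ωB97M-V/def2-TZVP//B3LYP-D3(BJ)/def2-SVP in the gas phase. The free-energy counterpart is a barrier that comes to 10.9 kcal/mol above the complex of the two partners, in free energy (low modes after Grimme, 1 atm) at ωB97M-V/def2-TZVP//B3LYP-D3(BJ)/def2-SVP in the gas phase. Counted from the complex of the two partners the barrier in electronic energy at B3LYP-D3(BJ)/def2-SVP in the gas phase is 7.3 kcal/mol higher than counted from the separated molecules. The depth of the complex is no sharp number here: in a double-zeta basis close partners borrow each other's basis functions, and that lowers both the complex and the transition state by a few kcal/mol against the separated molecules.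

The geometry level shows a -21.1 kcal/mol reaction energy between the minima at the two ends of the path, in electronic energy at B3LYP-D3(BJ)/def2-SVP in the gas phase. The step ends with a -28.6 kcal/mol reaction energy between the minima at the two ends of the path, in electronic energy at ωB97M-V/def2-TZVP//B3LYP-D3(BJ)/def2-SVP in the gas phase.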